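In `[N-:2]=[N+:9]=[O:7].COC(C[C:3]#[CH:8])OC>>COC(C[c:3]1[o:7][n:9][n:2][cH:8]1)OC` I have two bonds to make: O7-C3 and N2-C8. O7-N9 drops to a single bond. C3 and C8 start as the two ends of a triple bond, which drops to a double bond, and end up in the ring. The product ring has five atoms: C3, O7, N9, N2 and C8. C3 keeps its chain, a methylene group and then a carbon with two methoxy groups.

The step drawn here, read from left to right, is a 1,3-dipolar cycloaddition of nitrous oxide to an alkyne.

Now I ask: how high is this step? Which kind of energy do I quote? From which zero do I count? I take one convention and commit to it. Energies are given in electronic energy at ωB97M-V/def2-TZVP//B3LYP-D3(BJ)/def2-SVP in the gas phase and a barrier is counted from the separated molecules, unless something else is named. The calculation finds a barrier of 27.9 kcal/mol at ωB97M-V/def2-TZVP//B3LYP-D3(BJ)/def2-SVP in the gas phase, in electronic energy, above the separated molecules.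

I go through the kinds of energy, one at a time. Next comes a barrier of 28.5 kcal/mol at ωB97M-V/def2-TZVP//B3LYP-D3(BJ)/def2-SVP in the gas phase, in electronic energy with zero-point energy, above the separated molecules. Then enthalpy: the step has a barrier of 27.9 kcal/mol at ωB97M-V/def2-TZVP//B3LYP-D3(BJ)/def2-SVP in the gas phase, in enthalpy, above the separated molecules. The harmonic treatment brings a barrier of 38.6 kcal/mol at ωB97M-V/def2-TZVP//B3LYP-D3(BJ)/def2-SVP in the gas phase, in free energy (harmonic, 1 atm), above the separated molecules.

The treatment after Grimme gives each vibration an entropy between that of a harmonic oscillator and that of a free rotor, the softer the vibration the closer to the rotor, and it leaves zero-point energy and enthalpy harmonic. With it I reach a barrier of 39.4 kcal/mol at ωB97M-V/def2-TZVP//B3LYP-D3(BJ)/def2-SVP in the gas phase, in free energy (low modes after Grimme, 1 atm), above the separated molecules.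

The standard state is my final switch. The harmonic count now shows a barrier of 36.7 kcal/mol at ωB97M-V/def2-TZVP//B3LYP-D3(BJ)/def2-SVP in the gas phase, in free energy (harmonic, 1 M), above the separated molecules. The count with treated low modes shows a barrier of 37.5 kcal/mol at ωB97M-V/def2-TZVP//B3LYP-D3(BJ)/def2-SVP in the gas phase, in free energy (low modes after Grimme, 1 M), above the separated molecules.

Now the starting point. So far I have counted from the separated molecules. The two partners also form a complex, the minimum at the reactant end of the path. How far apart do the two zeros lie? Counted from the complex of the two partners the barrier in electronic energy at B3LYP-D3(BJ)/def2-SVP in the gas phase is 4.0 kcal/mol higher than counted from the separated molecules. Keep basis-set superposition in mind: with a double-zeta basis, partners that sit close use each other's basis functions, so the complex and the saddle point both come out a few kcal/mol too low relative to the separated molecules. I return to the energies I began with. From the complex, the step has a barrier of 30.8 kcal/mol at ωB97M-V/def2-TZVP//B3LYP-D3(BJ)/def2-SVP in the gas phase, in electronic energy, above the complex of the two partners. The same zero, in free energy with treated low modes, brings a barrier of 32.8 kcal/mol at ωB97M-V/def2-TZVP//B3LYP-D3(BJ)/def2-SVP in the gas phase, in free energy (low modes after Grimme, 1 atm), above the complex of the two partners.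

Where does the step lead? The step has a reaction energy of -44.5 kcal/mol at ωB97M-V/def2-TZVP//B3LYP-D3(BJ)/def2-SVP in the gas phase, in electronic energy, between the minima at the two ends of the path. The path shows a reaction energy of -43.3 kcal/mol at B3LYP-D3(BJ)/def2-SVP in the gas phase, in electronic energy, between the minima at the two ends of the path.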